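`CC(=O)[C:4]([CH:3]=[CH2:1])=[CH2:5].C[N:7]=[O:8]`

Notes to self on a pair that differs in one group. What stays put in both reactions: the partner `CN=O`, the four-carbon diene frame C1, C3, C4, C5, and the bonds that have to change. Drawn for the acetyl member: `CC(=O)[C:4]([CH:3]=[CH2:1])=[CH2:5].C[N:7]=[O:8]>>CC(=O)[C:4]1=[CH:3][CH2:1][N:7](C)[O:8][CH2:5]1`. Two bonds form, C1-N7 and C5-O8, and a six-membered ring closes. C3-C4 rises to a double bond, while C1-C3, C4-C5 and N7-O8 each drop to a single bond.

The one change is the group on C4: methyl in the diene `[CH2:1]=[CH:3][C:4](=[CH2:5])C`, acetyl in the diene `[CH2:1]=[CH:3][C:4](=[CH2:5])C(C)=O`. Neither new bond ends on C4. The group sits on the carbon next to C5, the atom that takes the new bond to O8, and C1 is reached from C4 through C3. Open points for later: how high is the barrier in each member, how do C5-O8 and C1-N7 stand at each transition state, and where does each step end?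

Barriers to begin with. Barriers are counted from the separated molecules; unless something else is named they are given in electronic energy, in the gas phase, at ωB97M-V/def2-TZVP//B3LYP-D3(BJ)/def2-SVP. In the calculation, from the methyl member to the acetyl member the barrier in electronic energy above the separated molecules at ωB97M-V/def2-TZVP//B3LYP-D3(BJ)/def2-SVP in the gas phase goes down by 5.2 kcal/mol, from 14.8 kcal/mol to 9.6 kcal/mol.

Now the two transition states. The bond orders are of Wiberg's kind, in the IAO basis, at B3LYP-D3(BJ)/def2-SVP. C5 is the neighbour of C4. The bond to ask about is C5-O8, then C1-N7. Which of the two has come further in each member? In the optimised methyl structure the answer runs: at the transition state of the methyl member, C1-N7 is further along than C5-O8. The acetyl structure comes next: C1-N7 is further along than C5-O8 at the transition state of the acetyl member. And where do these saddle points lie on the path? The calculation has it that the transition state is early in both members. Setting the bond changes of the pair side by side, the two members are about the same in the mean share of their change in bond order that the two forming bonds have made, the share of its change in bond order that C1-N7 has made, the share of its change in bond order that C5-O8 has made and the synchronicity, all at the transition state.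

Where does each step end, once the ring is closed? Comparing the two products with their starting molecules, the reaction energy in electronic energy between the separate, relaxed molecules of the two sides at ωB97M-V/def2-TZVP//B3LYP-D3(BJ)/def2-SVP in the gas phase for the methyl member, -35.8 kcal/mol, is higher than that for the acetyl member, -40.5 kcal/mol.

To set beside that first pair of barriers, the barrier in electronic energy above the separated molecules at B3LYP-D3(BJ)/def2-SVP in the gas phase for the acetyl member, 0.7 kcal/mol, is lower than that for the methyl member, 5.4 kcal/mol.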